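`COC(=O)[N-:4]/[N+:2](C)=[N:8]/C.FC(F)(F)[C:9]#[CH:1]`

The case turns on a single position in a small cycloaddition partner. In `COC(=O)[N-:4]/[N+:2](C)=[N:8]/C` the chain N4, N2, N8 carries a formal negative charge on N4, which also bears the ester group, and a formal positive charge on N2. N2 and N8 each bear a methyl group. The alkyne has a terminal carbon C1, which carries hydrogen, and an internal carbon C9, which carries the group that varies: the trifluoromethyl group in `C#CC(F)(F)F` and bromine in `C#CBr`. The reaction as drawn for the first of these is `COC(=O)[N-:4]/[N+:2](C)=[N:8]/C.FC(F)(F)[C:9]#[CH:1]>>COC(=O)[N:4]1[N:2](C)[N:8](C)[C:9](C(F)(F)F)=[CH:1]1`. Two bonds form, N8-C9 and N4-C1, and a ring of five atoms closes. C9 and C1, joined by a triple bond in the alkyne, are joined by a double bond in the ring, and the N2-N8 double bond becomes a single bond. The varied group sits on an atom that gains a bond, and the methyl on N8 stands next to it in the ring. All else is common to the two reactions.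

What might one anticipate from these structures alone? The forecaster pictured a filled orbital of the nitrogen partner pushing into the empty pi orbital of the alkyne. Any group on C9 that lowered that empty orbital should lower the barrier. The forecaster expected the three fluorines to pull strongly through their carbon. It also expected the empty orbitals of the carbon-fluorine bonds to accept density. Bromine was expected to withdraw as well, but its lone pairs should push back into the pi system. The forecaster thought that its net effect on the alkyne would be weaker. Some cost would arise from the trifluoromethyl group standing beside the methyl on N8. The forecaster judged that the electronic effect would outweigh this cost. The forecaster concluded that the trifluoromethyl member would have the lower barrier, and that a definite gap would separate the two.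

Unless something else is named, an energy here is an electronic energy at ωB97M-V/def2-TZVP on geometries from B3LYP-D3(BJ)/def2-SVP in the gas phase, and a barrier is counted from the separated molecules. The blind forecast that the trifluoromethyl member would have the lower barrier holds: the barrier in electronic energy above the separated molecules at ωB97M-V/def2-TZVP//B3LYP-D3(BJ)/def2-SVP in the gas phase for the bromo member, 10.7 kcal/mol, is higher than that for the trifluoromethyl member, 6.0 kcal/mol. On the size of the gap, the blind forecast of 2.0 kcal/mol for the gap by which the trifluoromethyl member would lie below the other, both barriers taken in electronic energy above the separated molecules at ωB97M-V/def2-TZVP//B3LYP-D3(BJ)/def2-SVP in the gas phase, came out 2.7 kcal/mol too small. Read from one member to the other, the barrier in electronic energy above the separated molecules at ωB97M-V/def2-TZVP//B3LYP-D3(BJ)/def2-SVP in the gas phase of the bromo member lies 4.7 kcal/mol above that of the trifluoromethyl member. On the energies of the geometry optimisations themselves, the barrier in electronic energy above the separated molecules at B3LYP-D3(BJ)/def2-SVP in the gas phase for the bromo member, 5.6 kcal/mol, is higher than that for the trifluoromethyl member, 0.7 kcal/mol.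

The transition states can now be taken in turn. The bond orders are of Wiberg's kind, in the IAO basis and the charges are IAO charges, at B3LYP-D3(BJ)/def2-SVP. The transition state is early in both members. The varied group stands on C9. The bond to ask about is N8-C9, then N4-C1 at the terminal carbon. The two members are about the same in the share of its change in bond order that N8-C9 has made, the share of its change in bond order that N4-C1 has made, the charge on N8 and the charge on N4, all at the transition state. Within the bromo member, N4-C1 and N8-C9 are about equally far along at the transition state of the bromo member. Both members end in the ring, where the reaction energy in electronic energy between the separate, relaxed molecules of the two sides at ωB97M-V/def2-TZVP//B3LYP-D3(BJ)/def2-SVP in the gas phase for the trifluoromethyl member, -68.9 kcal/mol, is lower than that for the bromo member, -66.9 kcal/mol.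

The contrast between the members sits on the two alkyne carbons. At the substituted carbon, the charge on C9 at the transition state of the bromo member, -0.20 e, is more negative than that at the transition state of the trifluoromethyl member, -0.13 e. At the terminal carbon, the charge on C1 at the transition state of the trifluoromethyl member, -0.12 e, is more positive than that at the transition state of the bromo member, -0.18 e.

How does the charge on C1 at the transition state go with the barrier?

In this pair the lower barrier in electronic energy above the separated molecules at ωB97M-V/def2-TZVP//B3LYP-D3(BJ)/def2-SVP in the gas phase goes with the less negative charge on C1 at the transition state.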